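Which bonds have to be made and broken in `CC[N-:8]/[N+:5](C)=[N:4]/C.FC[C:2]#[CH:6]>>CC[N:8]1[N:5](C)[N:4](C)[C:2](CF)=[CH:6]1`, and what does the barrier of this step come to?

The step drawn here, read from left to right, is a 1,3-dipolar cycloaddition of an azimine to an alkyne.

The bonds N4-C2 and N8-C6 have to be made. No bond has to be broken, and the three other bonds on the list of changes are N4-N5, C2-C6 and N8-N5. N4-N5 is the double bond of the azimine `CC[N-:8]/[N+:5](C)=[N:4]/C`, and it drops to a single bond. C2-C6 is the triple bond of the alkyne `C#CCF`, and it drops to a double bond. N8-N5 is drawn as a single bond on both sides of the arrow.

The azimine is an open chain of three nitrogen atoms, in the sequence N8, N5, N4. N8 carries an ethyl group and the formal negative charge. N5, the middle atom, carries a methyl group and the formal positive charge. N4 carries the other methyl group. The two formal charges cancel, and the molecule is neutral overall.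

In the alkyne, C2 and C6 are the two ends of the triple bond. C6 carries one hydrogen atom, and C2 carries the fluoromethyl group.

Each end of the nitrogen chain bonds to one end of the triple bond. The methyl-bearing N4 bonds to C2, the carbon with the fluoromethyl group, and the ethyl-bearing N8 bonds to C6, the carbon with the hydrogen atom. N5 gains no bond to carbon. The ethyl group, both methyl groups and the fluoromethyl group appear unchanged on the right of the arrow.

The product `CC[N:8]1[CH:6]=[C:2](CF)[N:4](C)[N:5]1C` is a neutral five-membered ring of N8, N5, N4, C2 and C6. N8, N5 and N4 each now bear three single bonds, and C2 and C6 each hold one bond to nitrogen and the double bond between them.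

B3LYP-D3(BJ)/def2-SVP for energies, geometries and harmonic frequencies alike, ideal gases at 298.15 K and 1 atm each; in this class two molecules meet at the saddle point, and barriers count from the separated molecules.

From electronic to Gibbs free energy a barrier adds three changes: zero-point energy, thermal enthalpy, and entropy times minus the temperature.

A correction of +14.2 kcal/mol leads from 11.6 kcal/mol in electronic energy to 25.8 kcal/mol in free energy.

Two molecules become one unit at the saddle point, so free motion turns into vibration: the entropy term alone comes to +13.4 kcal/mol.

338 reactions of the class are counted: their median correction is +13.7 kcal/mol, and four of five run from +12.1 kcal/mol to +14.7 kcal/mol; here it lies inside that range.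

What to try on a further reaction of the class: add 13.7 kcal/mol, allow a margin of 1.6 kcal/mol; at least four cases in five stayed inside that.

For this reaction the sum is 25.3 kcal/mol, the computed barrier 25.8 kcal/mol: a gap of 0.5 kcal/mol, inside the margin.

How often such an estimate holds was counted on some computed cases of the class; for further cases it may hold less often.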